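What happens in this step, bond by bond, and what does its barrier tell me?

Start from the drawing, `CCO[CH2:9][C:5][Cl:3]>>CCO/[CH:9]=[CH:5]/[Cl:3]`, and from the groups at its reacting atoms: C5 carries Cl3, and C9, bonded to C5, carries an ethoxy group through its oxygen. As drawn, from left to right, this step is a 1,2-shift of hydrogen in a singlet carbene.

Take the reactant from the left. An ethyl group sits on an oxygen, and that oxygen is bonded to C9. Besides the oxygen and C5, C9 holds two hydrogens: H9 and a second one that has no label. That gives C9 four bonds as drawn. C5 is the carbene carbon. It has two bonds, one to C9 and one to Cl3, and it bears no hydrogen. The molecule holds no ring and no formal charge.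

One molecule stands on each side of the arrow, and both sides hold the same atoms: nothing joins and nothing leaves. The ethyl group and its oxygen are drawn alike on both sides, with the oxygen on C9, and Cl3 stays on C5.

The reacting atoms are H9, the carbon that holds it in the reactant, C9, and the carbene carbon, C5. The H9-C9 bond breaks. The H9-C5 bond forms. The C9-C5 bond rises to a double bond.

New in the product are that double bond and the bond from C5 to H9: C9 now bears the oxygen and one hydrogen, C5 bears Cl3 and the former H9, and the oxygen and Cl3 are drawn trans across the double bond.

In this class one molecule passes through the saddle point; level, geometries and harmonic frequencies: B3LYP-D3(BJ)/def2-SVP; an ideal gas, 298.15 K, 1 atm; barriers count from the reactant at its lowest located minimum. A Gibbs free energy of activation adds to the electronic barrier the changes in zero-point energy, thermal enthalpy and, times minus the temperature, entropy. 5.7 kcal/mol in electronic energy, 5.3 kcal/mol in free energy: a correction of -0.4 kcal/mol. 117 reactions of the class are counted: their median correction is -1.6 kcal/mol, and four of five run from -2.6 kcal/mol to -0.8 kcal/mol; here it lies over that range. For a further reaction of the class: its electronic barrier less 1.6 kcal/mol, margin 1.0 kcal/mol: enough in at least four of five counted reactions. Here: 4.1 kcal/mol with the median correction, 5.3 kcal/mol by the calculation: 1.2 kcal/mol apart, outside the margin.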